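I start from the drawing. One molecule is `N#CC[C@@H:10]1[CH2:1][C@H:5]2[CH:3]=[CH:7][C@@H:4]1[CH:11]=[CH:8]2`, the other is `N#Cc1cccc([C@H:10]2[CH2:1][C@H:5]3[CH:8]=[CH:11][C@@H:4]2[CH:7]=[CH:3]3)c1`. Both have the same bicyclic frame, with two ring double bonds. Each carries one group on C10. In one it is cyanomethyl, in the other 3-cyanophenyl. Nothing else differs.

Now the reaction as drawn for the cyanomethyl member: `N#CC[C@@H:10]1[CH2:1][C@H:5]2[CH:3]=[CH:7][C@@H:4]1[CH:11]=[CH:8]2>>N#CC[CH:10]=[CH2:1].[cH:5]1[cH:3][cH:7][cH:4][cH:11][cH:8]1`. I read it off. C5-C1 breaks. C4-C10 breaks. C3, C4, C5, C7, C8 and C11 leave as a benzene ring. C10 and C1 stay joined, and C10-C1 rises to a double bond. The 3-cyanophenyl member does the same with its own group.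

So the group stands directly on a reacting atom. C10 is that atom. Its neighbour C1 carries two hydrogens and no group. In the cyanomethyl member, a methylene carbon stands between C10 and the cyano group. In the other member, a ring carbon is joined directly to C10, and the cyano group sits meta to it on that ring.

What would one expect from this? The forecaster reasoned that benzene would form alike in both members. It reasoned that the comparison would come down to the group on C10. The forecaster pictured C10 taking on olefinic character as the bond to C4 stretched. It thought an aryl ring could spread that character through conjugation. The forecaster judged that the meta cyano group would change this only slightly. The cyanomethyl group was thought to offer weak inductive withdrawal and no direct conjugation. The forecaster expected the 3-cyanophenyl member to have the lower barrier. It also guessed a figure for the gap.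

Now the barriers. Here the level is ωB97M-V/def2-TZVP//B3LYP-D3(BJ)/def2-SVP in the gas phase, energies are told in electronic energy and a barrier is measured from the reactant at its lowest located minimum, save where something else is named. The blind forecast that the 3-cyanophenyl member would have the lower barrier holds: the barrier in electronic energy above the reactant at its lowest located minimum at ωB97M-V/def2-TZVP//B3LYP-D3(BJ)/def2-SVP in the gas phase for the 3-cyanophenyl member, 31.7 kcal/mol, is lower than that for the cyanomethyl member, 35.6 kcal/mol. On the size of the gap, the blind forecast of 3.0 kcal/mol for the gap by which the 3-cyanophenyl member would lie below the other, both barriers taken in electronic energy above the reactant at its lowest located minimum at ωB97M-V/def2-TZVP//B3LYP-D3(BJ)/def2-SVP in the gas phase, came out 0.9 kcal/mol too small, which counts as a hit. I set the two barriers side by side: the barrier in electronic energy above the reactant at its lowest located minimum at ωB97M-V/def2-TZVP//B3LYP-D3(BJ)/def2-SVP in the gas phase of the 3-cyanophenyl member lies 3.9 kcal/mol below that of the cyanomethyl member.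

Next, the transition states. The bond orders are of Wiberg's kind, in the IAO basis, at B3LYP-D3(BJ)/def2-SVP. The group sits on C10. The bond to ask about now is C4-C10. The share of its change in bond order that C4-C10 has made at the transition state of the cyanomethyl member, 51%, is smaller than that at the transition state of the 3-cyanophenyl member, 59%. Then comes C5-C1, one atom away from the group. The share of its change in bond order that C5-C1 has made at the transition state of the 3-cyanophenyl member, 40%, is smaller than that at the transition state of the cyanomethyl member, 47%.

I take each member alone. C4-C10 and C5-C1 are about equally far along at the transition state of the cyanomethyl member. In the other member, C4-C10 is further along than C5-C1 at the transition state of the 3-cyanophenyl member.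

How evenly do the two bonds move? The synchronicity at the transition state of the cyanomethyl member, 0.96, is larger than that at the transition state of the 3-cyanophenyl member, 0.81. And the pair as a whole? The mean share of their change in bond order that the two breaking bonds have made at the transition state of the cyanomethyl member, 49%, and that at the transition state of the 3-cyanophenyl member, 50%, are about the same.

Where on the path does each saddle point stand? The transition state is central in both members.

Where does the step end? The reaction energy in electronic energy between the separate, relaxed molecules of the two sides at ωB97M-V/def2-TZVP//B3LYP-D3(BJ)/def2-SVP in the gas phase for the 3-cyanophenyl member, -2.4 kcal/mol, is lower than that for the cyanomethyl member, 0.6 kcal/mol.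

One pair of barriers remains. The barrier in electronic energy above the reactant at its lowest located minimum at B3LYP-D3(BJ)/def2-SVP in the gas phase for the 3-cyanophenyl member, 23.4 kcal/mol, is lower than that for the cyanomethyl member, 28.6 kcal/mol.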